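Start with the groups on and next to the reacting atoms, as drawn: `[BH3-:8][NH3+:6].N#CC/[N:2]=[CH:4]/c1ccccc1>>[BH2:8][NH2:6].N#CC[NH:2][CH2:4]c1ccccc1`. The step drawn here, read from left to right, is a transfer of two hydrogens from an amine borane to an imine.

What sits on the imine? N2 carries a methylene group, and that methylene carries a cyano group. C4, at the other end of the double bond, carries a phenyl ring and one hydrogen. And the amine borane? You have two heavy atoms, B8 and N6, each with three hydrogens; B8 bears a formal negative charge and N6 a formal positive one. Which hydrogens take part? H6 sits on N6 and H8 sits on B8.

What is new on the product side? H6-N2 forms and H8-C4 forms. What is gone? H6-N6 breaks and B8-H8 breaks. H6 passes from nitrogen to nitrogen, H8 from boron to carbon. C4-N2 drops to a single bond.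

What do you have on the right? One molecule is an amine: N2 bears the former H6, the methylene group with its cyano group, and C4, which now holds two hydrogens and the phenyl ring. In the other, B8 and N6 each hold two hydrogens, and neither atom bears a formal charge.

One set of geometries, optimised at B3LYP-D3(BJ)/def2-SVP, serves both levels; the comparison is of electronic energies in the gas phase; by reaction energy is meant the difference between the separate, relaxed molecules of the two sides. The reaction energy of this step is -27.5 kcal/mol at B3LYP-D3(BJ)/def2-SVP, -26.8 kcal/mol at B3LYP-D3(BJ)/def2-TZVP: a shift of +0.7 kcal/mol. Over 127 counted steps of this class, the shift has a median of +1.1 kcal/mol, eight of ten from +0.5 kcal/mol to +1.8 kcal/mol; this step, one of those counted, lies inside that span. For a further step in this class, the reaction energy at B3LYP-D3(BJ)/def2-TZVP is estimated as the one at B3LYP-D3(BJ)/def2-SVP plus 1.1 kcal/mol; the margin is 0.7 kcal/mol (how far the span above reaches from its median); what the margin covers is the shift's spread among the counted steps, not the error of either level. For this step the rule yields -27.5 kcal/mol plus 1.1 kcal/mol, that is -26.4 kcal/mol; the calculation at B3LYP-D3(BJ)/def2-TZVP has -26.8 kcal/mol, 0.4 kcal/mol away, inside the margin.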